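`CC(=O)[CH2:8]/[CH:1]=[CH:7]\[CH:5]=[CH2:6]>>CC(=O)/[CH:8]=[CH:1]/[CH:7]=[CH:5]\[CH3:6]`

`CO[CH2:8]/[CH:1]=[CH:7]\[CH:5]=[CH2:6]>>CO/[CH:8]=[CH:1]/[CH:7]=[CH:5]\[CH3:6]`

Taken from left to right as drawn, the one reaction is a [1,5]-sigmatropic hydrogen shift and so is the other.

Both reactions share one five-carbon chain, C8, C1, C7, C5, C6, and the same bond changes along it. On the left-hand side of the acetyl member and of the methoxy member, the chain has a methylene end at C6 and a saturated carbon at C8 that carries H8. On the right-hand side, C6 is a methyl end that carries the former H8. H8-C6 forms and H8-C8 breaks. C8-C1 rises to a double bond, C7-C5 rises to a double bond, C1-C7 drops to a single bond and C5-C6 drops to a single bond. The one group changed stands on C8: an acetyl group, bound through its carbonyl carbon, in the acetyl member, and a methoxy group, bound through its oxygen, in the methoxy member. It stands directly on C8 on both sides, on an atom whose bonds change.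

For both members the reaction energy is taken between the reactant and the product, each at its lowest located minimum, right-hand side less left-hand side; gas phase and electronic energy are common to the four reaction energies; which member has the lower, that is the more negative, reaction energy is said only for differences above 1.0 kcal/mol; at neither level is a structure relaxed again: reactants and products stand as optimised at B3LYP-D3(BJ)/def2-SVP.

At B3LYP-D3(BJ)/def2-SVP, -7.0 kcal/mol is computed as the reaction energy of the acetyl member, -9.4 kcal/mol as that of the methoxy member; the methoxy member's reaction energy is the lower of the two, by 2.4 kcal/mol.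

Taken at ωB97M-V/def2-TZVP, the reaction energy is -5.0 kcal/mol in the acetyl member's case and -7.8 kcal/mol in the methoxy member's; the two differ by 2.8 kcal/mol, with the methoxy member the lower.

The methoxy member's reaction energy less the acetyl member's equals the energy of an exchange on paper, in which the methoxy member's reaction runs forwards and the acetyl member's backwards.

The acetyl member's reaction energy shifts by +2.0 kcal/mol between B3LYP-D3(BJ)/def2-SVP and ωB97M-V/def2-TZVP; the methoxy member's shifts by +1.6 kcal/mol; the difference was -2.4 kcal/mol and becomes -2.8 kcal/mol: a change of 0.4 kcal/mol.

From 105 reactions of this class 146 pairs were formed and counted: 0.7 kcal/mol is the median size of a difference's change, 1.9 kcal/mol that of a reaction energy's shift; in eight pairs out of ten the change is 1.6 kcal/mol or less; a lower member is named at B3LYP-D3(BJ)/def2-SVP in 81 pairs; at ωB97M-V/def2-TZVP that member stays lower in 57, gives way in none, and the call is too close in 24; this pair is part of that count.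

For a pair of the class that was not counted, the difference at B3LYP-D3(BJ)/def2-SVP serves as the estimate at ωB97M-V/def2-TZVP, to within 1.6 kcal/mol eight times out of ten; in 57 of the 81 ranked pairs the lower member stays the same; the 0.7 kcal/mol of a difference compares with 1.9 kcal/mol for a reaction energy on its own: at least double; the 1.6 kcal/mol reflects how the differences scatter, not how accurate either level is.

This pair: a change of 0.4 kcal/mol in the difference, within the 1.6 kcal/mol that covers eight pairs in ten; at B3LYP-D3(BJ)/def2-SVP as at ωB97M-V/def2-TZVP, the lower reaction energy belongs to the methoxy member.

How often such an estimate holds was counted on some computed cases of the class; for further cases it may hold less often.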